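B: How high is the saddle point on the way across `F[B-:3](F)([CH2:9][CH:6]=[CH2:1])[N+:4](Cc1ccco1)=[CH2:7]>>F[B:3](F)[N:4](Cc1ccco1)[CH2:7][CH2:1][CH:6]=[CH2:9]`?

A: The step drawn here, read from left to right, is a transfer of the allyl group from boron to the imine carbon within the adduct of an allylborane with an imine, over a ring of six, giving an aminoborane.

B: Which bonds have to change, and what sits on the reacting atoms?

A: C1-C7 forms and C9-B3 breaks. In the drawing, C6-C9 rises to a double bond, while C1-C6 and N4-C7 each drop to a single bond. B3 carries a formal minus charge and two fluorines; N4 carries a formal plus charge and is joined to a furan ring through a methylene group. B3, N4, C7, C1, C6 and C9 make up the ring of six, and at the saddle point these atoms lie as a chair.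

B: How long are the two key bonds at that point?

A: The optimised structure has C1-C7 at 2.11 Å and C9-B3 at 1.79 Å at the transition state. Beside these stand a C9-B3 distance of 1.64 Å at the reactant end of the path and a C1-C7 distance of 1.54 Å at the product end of the path. A word for what comes next: by bond order is meant the Wiberg bond order in the IAO basis, by charge the IAO charge, at B3LYP-D3(BJ)/def2-SVP.

B: How far has each bond come, then?

A: C1-C7 stands at 41% of its change in bond order at the transition state, and C9-B3 stands at 27% of its change in bond order. The two forming and breaking bonds have made 34% of their change in bond order on average.

B: And B3-N4, drawn single on both sides?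

A: The calculation has B3-N4 with a bond order of 0.85, next to N4-C7 with a bond order of 1.42.

B: Where does that place the saddle point between the two ends, and does anything intervene?

A: This is an early transition state, and the path has a single stage.

B: Which motion carries the crossing?

A: The saddle point has a single imaginary frequency of 334i cm-1. C1-C7 makes up 80% of the stretching of the two forming and breaking bonds in the imaginary mode, and C9-B3 makes up 20% of the stretching of the two forming and breaking bonds in the imaginary mode.

B: So, how high?

A: For the energies, what follows is electronic energy at PBE0-D3(BJ)/def2-SVP on geometries from B3LYP-D3(BJ)/def2-SVP in the gas phase, with each barrier counted from the minimum at the reactant end of the path, wherever nothing else is named. The calculation gives a barrier of 3.1 kcal/mol above the minimum at the reactant end of the path, in electronic energy at PBE0-D3(BJ)/def2-SVP//B3LYP-D3(BJ)/def2-SVP in the gas phase.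

B: And where does the step end?

A: It ends with a reaction energy of -26.0 kcal/mol between the minima at the two ends of the path, in electronic energy at PBE0-D3(BJ)/def2-SVP//B3LYP-D3(BJ)/def2-SVP in the gas phase.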